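`O=[C:3]=[C:8](F)F.CO[C:1]#[CH:9]>>CO[C:1]1=[CH:9][C:3](=O)[C:8]1(F)F`

`O=[C:3]=[C:8](F)F.FC(F)(F)[C:1]#[CH:9]>>O=[C:3]1[C:8](F)(F)[C:1](C(F)(F)F)=[CH:9]1`

Read from left to right, both reactions drawn here are of one class: each is a [2+2] cycloaddition of a ketene with an alkyne to a cyclobutenone.

In the methoxy member and the trifluoromethyl member alike, the ketene partner is difluoroketene, a chain of oxygen, C3 and C8 in which C3 is double-bonded to both neighbours and C8 carries two fluorines. The other partner in each is a terminal alkyne with a triple bond between C9, which bears hydrogen, and C1, which bears the substituent. Two new bonds form in each reaction, C8-C1 and C3-C9, and these join the two ketene carbons to the two alkyne carbons. No drawn connection between atoms is severed: C8-C3 drops to a single bond, and C9-C1 stands as a double bond in the product. The drawings give connectivity and are silent on the sequence of these events. The one group changed is the substituent on C1: a methoxy group, attached through its oxygen, in the methoxy member, and a trifluoromethyl group, attached through its carbon, in the trifluoromethyl member. It sits directly on a reacting atom, at one end of the new C8-C1 bond. The products are cyclobutenones, each with a ring of four carbons. In this ring C3 is the carbonyl carbon, C8 holds both fluorines, C9 keeps its hydrogen, and C1 retains the varied group.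

Every barrier below is an electronic energy in the gas phase; two barriers that lie 1.0 kcal/mol or less apart count as too close to call; both members' barriers are counted from the separated molecules; both levels use one set of geometries, optimised at B3LYP-D3(BJ)/def2-SVP. The methoxy member's barrier stands at 2.8 kcal/mol and the trifluoromethyl member's at 14.0 kcal/mol at M06-2X/def2-TZVP, a gap of 11.2 kcal/mol with the methoxy member as the lower. The methoxy member comes to a barrier of 2.9 kcal/mol at ωB97M-V/def2-TZVP, the trifluoromethyl member to one of 13.8 kcal/mol; between the two lies a gap of 10.9 kcal/mol, the methoxy member being the lower. The methoxy member's barrier moves by +0.1 kcal/mol from M06-2X/def2-TZVP to ωB97M-V/def2-TZVP, the trifluoromethyl member's by -0.2 kcal/mol; the gap, the trifluoromethyl member's barrier less the methoxy member's, goes from +11.2 kcal/mol to +10.9 kcal/mol: a move of 0.3 kcal/mol. For the 68 pairs counted in this class, which 57 reactions make up, the sizes of the moves have these medians: 0.6 kcal/mol for a barrier, 0.5 kcal/mol for a gap; for eight of ten gaps the move is 1.2 kcal/mol or less; where the gap is called at M06-2X/def2-TZVP, in 56 pairs, the order holds at ωB97M-V/def2-TZVP in 56, turns in none and is too close to call in none; this pair is among those counted. For a further pair of this class, carry the gap over from M06-2X/def2-TZVP to ωB97M-V/def2-TZVP unchanged and allow 1.2 kcal/mol, which covers eight cases of ten; the barriers themselves move somewhat further: 0.6 kcal/mol in the median against 0.5 kcal/mol, less than twice as far; these numbers are on the change of level alone, not on how true either level is. Worked on this pair: a move of 0.3 kcal/mol, within the allowance of 1.2 kcal/mol; and the order stands: the lower barrier is the methoxy member's at M06-2X/def2-TZVP and at ωB97M-V/def2-TZVP.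

How often such an estimate holds was counted on some computed cases of the class; for further cases it may hold less often.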